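`c1ccc(-c2ccc3[c:5]([C:6](=[O:2])[O-:10])[n:9][o:8][c:3]3c2)nc1`

Notes on this one. The bonds to deal with: C6-C5 and N9-O8 have to break, and nothing new has to be joined between atoms that start apart.

As drawn: `c1ccc(-c2ccc3[c:5]([C:6](=[O:2])[O-:10])[n:9][o:8][c:3]3c2)nc1>>[O:2]=[C:6]=[O:10].c1ccc(-c2ccc([C:5]#[N:9])[c:3]([O-:8])c2)nc1`.

As drawn, from left to right, this step is a Kemp decarboxylation, in which a 1,2-benzisoxazole-3-carboxylate loses carbon dioxide as the N-O bond breaks, drawn as one step.

Reading the left side: C5 is a carbon of the five-membered ring and carries the carboxylate, with C6 as its carbon and O2 and O10 as its oxygens. O10 carries the minus sign. Going round that ring from C5 you meet N9, then O8, then C3, and C3 also belongs to the fused six-membered ring. That six-membered ring carries a pyridine ring as a substituent, away from the bonds in question.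

Now the right side. C6 has gone off with O2 and O10 as carbon dioxide. C5 and N9 make up the cyano group, the five-membered ring is open, O8 stays on C3, and O8 now carries the minus sign. C5 is bonded to both C6 and N9, so the C5-N9 link stands between the two breaking bonds. What is open is how those two breaks relate along the path, and where its top lies.

Here the level is B3LYP-D3(BJ)/ma-def2-SVP (with p functions on hydrogen) in a conductor-like polarizable continuum model of acetonitrile, energies are told in electronic energy and a barrier is measured from the minimum at the reactant end of the path, save where something else is named; the geometries were optimised in that medium too. Bond orders are Wiberg bond orders in the IAO basis and charges are IAO charges.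

Watch C6-C5 and N9-O8 along the computed path: at 3% of the stretch of the path in which the bonds change, the electronic energy at B3LYP-D3(BJ)/ma-def2-SVP (with p functions on hydrogen) in a conductor-like polarizable continuum model of acetonitrile is 4.2 kcal/mol above the minimum at the reactant end of the path, with C6-C5 at 1.56 Å (bond order 0.87), N9-O8 at 1.48 Å (0.97).

Where does the transition state lie? The transition state lies at 56% of the stretch of the path in which the bonds change.

What do C6-C5 and N9-O8 look like there? In the calculation, at 56% of the stretch of the path in which the bonds change, the electronic energy at B3LYP-D3(BJ)/ma-def2-SVP (with p functions on hydrogen) in a conductor-like polarizable continuum model of acetonitrile is 20.7 kcal/mol above the minimum at the reactant end of the path, with C6-C5 at 1.81 Å (bond order 0.50), N9-O8 at 2.12 Å (0.36).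

How far have the two breaking bonds come at that point? The two breaking bonds have made 56% of their change in bond order at the transition state, on average: by that measure (under 40% early, over 60% late) it is central; where it lies on the way, in per cent of the stretch, is another measure.

How high is the transition state? The climb comes out as a 20.7 kcal/mol barrier at B3LYP-D3(BJ)/ma-def2-SVP (with p functions on hydrogen) in a conductor-like polarizable continuum model of acetonitrile, in electronic energy, above the minimum at the reactant end of the path. Beside it stands a 28.4 kcal/mol barrier at ωB97M-V/def2-TZVP//B3LYP-D3(BJ)/ma-def2-SVP (with p functions on hydrogen) in a conductor-like polarizable continuum model of acetonitrile, in electronic energy, above the minimum at the reactant end of the path.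

The path has a single stage.

Do C6-C5 and N9-O8 change together or one after the other? Along the path C6-C5 lags behind N9-O8. In numbers, N9-O8 has made half of its change by 43% of the stretch of the path in which the bonds change, and C6-C5 has made half of its change by 59% of that stretch.

Back to C6-C5 and N9-O8: at 76% of the stretch of the path in which the bonds change, the electronic energy at B3LYP-D3(BJ)/ma-def2-SVP (with p functions on hydrogen) in a conductor-like polarizable continuum model of acetonitrile is 16.3 kcal/mol above the minimum at the reactant end of the path, with C6-C5 at 2.02 Å (bond order 0.24), N9-O8 at 2.31 Å (0.14).

The point at 76% of that stretch is not the path's end: its energy stands 39.4 kcal/mol above the minimum at the product end of the path.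

The calculation gives a -23.1 kcal/mol reaction energy at B3LYP-D3(BJ)/ma-def2-SVP (with p functions on hydrogen) in a conductor-like polarizable continuum model of acetonitrile, in electronic energy, between the minima at the two ends of the path.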